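`N[C:3](=[CH2:8])[CH2:4][CH2:5][NH2:7]`

Let us write down what has to be made and what has to be broken. C8-H7 forms. N7-H7 breaks. C5-C4 breaks as well, and the chain comes apart there. We start from `N[C:3](=[CH2:8])[CH2:4][CH2:5][NH2:7]` and we end with two molecules, `N[C:3]([CH3:8])=[CH2:4]` and `[NH:7]=[CH2:5]`.

The other three changes we can read from the drawing. C5-N7 rises to a double bond, which gives us the imine fragment. C3-C4 rises to a double bond. C8-C3 drops to a single bond, and C8 ends as a methyl carbon carrying the former H7. So the alkene moves from one side of C3 to the other, and the amino group on C3 stays where it is throughout.

Now we count the reacting atoms around the board: C8, C3, C4, C5, N7, H7. At the saddle point they form a ring of six atoms, with H7 passing from N7 to C8 while the chain opens at the opposite side.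

How high is the climb to that saddle point? How does the number move when we change the functional and the basis set? A word on bookkeeping before we write any energy: unless something else is named, an energy here is an electronic energy at B3LYP-D3(BJ)/def2-SVP in the gas phase, and a barrier is counted from the minimum at the reactant end of the path.

For the climb the calculation gives a barrier of 40.9 kcal/mol in electronic energy above the minimum at the reactant end of the path at B3LYP-D3(BJ)/def2-SVP in the gas phase. For the two ends of the path it gives a reaction energy of 15.6 kcal/mol in electronic energy between the minima at the two ends of the path at B3LYP-D3(BJ)/def2-SVP in the gas phase.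

Now we keep these structures on the board and change the method. Here the calculation gives a barrier of 47.0 kcal/mol in electronic energy above the minimum at the reactant end of the path at M06-2X/def2-TZVP//B3LYP-D3(BJ)/def2-SVP in the gas phase, alongside a reaction energy of 17.7 kcal/mol in electronic energy between the minima at the two ends of the path at M06-2X/def2-TZVP//B3LYP-D3(BJ)/def2-SVP in the gas phase. Against our starting number, going from B3LYP-D3(BJ)/def2-SVP to M06-2X/def2-TZVP//B3LYP-D3(BJ)/def2-SVP, in electronic energy in the gas phase, raises the barrier, counted from the minimum at the reactant end of the path, by 6.1 kcal/mol.

Then we change the method once again. For the climb the calculation gives a barrier of 47.6 kcal/mol in electronic energy above the minimum at the reactant end of the path at ωB97M-V/def2-TZVP//B3LYP-D3(BJ)/def2-SVP in the gas phase, and beside it stands a reaction energy of 16.9 kcal/mol in electronic energy between the minima at the two ends of the path at ωB97M-V/def2-TZVP//B3LYP-D3(BJ)/def2-SVP in the gas phase. By the calculation, going from B3LYP-D3(BJ)/def2-SVP to ωB97M-V/def2-TZVP//B3LYP-D3(BJ)/def2-SVP, in electronic energy in the gas phase, raises the barrier, counted from the minimum at the reactant end of the path, by 6.7 kcal/mol.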